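`Fc1ccc([C:2]#[N+:6][CH2-:1])cc1.c1ccc([C:3]#[CH:4])nc1`

Let us change one thing on the board: the group on C3. In one member it is 2-pyridyl, in the other 4-fluorophenyl, and everything else stays as it was. We write the 2-pyridyl member as `Fc1ccc([C:2]#[N+:6][CH2-:1])cc1.c1ccc([C:3]#[CH:4])nc1>>Fc1ccc([C:2]2=[N:6][CH2:1][C:3](c3ccccn3)=[CH:4]2)cc1` and the 4-fluorophenyl member as `Fc1ccc([C:2]#[N+:6][CH2-:1])cc1.Fc1ccc([C:3]#[CH:4])cc1>>Fc1ccc([C:2]2=[N:6][CH2:1][C:3](c3ccc(F)cc3)=[CH:4]2)cc1`. In both, the partner `[CH2-:1][N+:6]#[C:2]c1ccc(F)cc1` brings C1, N6 and C2, with a 4-fluorophenyl group on C2, and the alkyne brings C3 and C4. Two bonds form, C2-C4 and C1-C3. Each product as drawn holds a five-membered ring.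

Where does our change sit? C3 is itself a reacting atom: it gains the new bond to C1, and the varied group hangs directly on it. C4, carrying only hydrogen, is its neighbour and gains the bond to C2. The 2-pyridyl group puts a ring nitrogen next to the carbon attached to C3, while the 4-fluorophenyl group puts a fluorine at the opposite end of its ring from that carbon.

That leaves us with some open questions. How high is the barrier in each member? How do the two new bonds stand at the saddle point, starting with C1-C3, the bond made at the atom we touched, and then C2-C4? Do the charges on the reacting atoms respond? And where does each step end?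

The barrier comes up for us now. Barriers are counted from the separated molecules; unless something else is named they are given in electronic energy, in the gas phase, at ωB97M-V/def2-TZVP//B3LYP-D3(BJ)/def2-SVP. For this pair, going from the 4-fluorophenyl member to the 2-pyridyl member lowers the barrier in electronic energy above the separated molecules at ωB97M-V/def2-TZVP//B3LYP-D3(BJ)/def2-SVP in the gas phase by 2.8 kcal/mol, from 8.7 kcal/mol to 5.9 kcal/mol.

Next we draw each transition state on the board. Charges are IAO charges and bond orders are Wiberg bond orders in the IAO basis, at B3LYP-D3(BJ)/def2-SVP. Along the path, the transition state is early in both members. We take the two new bonds in the optimised structure of the 4-fluorophenyl member, where C2-C4 at the transition state of the 4-fluorophenyl member, 2.36 Å, is shorter than C1-C3, 2.60 Å. Over in the 2-pyridyl member, C2-C4 at the transition state of the 2-pyridyl member, 2.36 Å, is shorter than C1-C3, 2.62 Å. Setting the two members side by side, the two members are about the same in the C2-C4 distance, the C1-C3 distance, the charge on C2, the charge on C1, the charge on C4 and the charge on C3, all at the transition state.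

Now we go to the end of the step, with the ring closed. Here the calculation has the reaction energy in electronic energy between the separate, relaxed molecules of the two sides at ωB97M-V/def2-TZVP//B3LYP-D3(BJ)/def2-SVP in the gas phase for the 4-fluorophenyl member, -96.7 kcal/mol, is higher than that for the 2-pyridyl member, -100.1 kcal/mol.

One closing look goes to the barrier at the geometry's own level, where the barrier in electronic energy above the separated molecules at B3LYP-D3(BJ)/def2-SVP in the gas phase for the 4-fluorophenyl member, 5.2 kcal/mol, is higher than that for the 2-pyridyl member, 2.1 kcal/mol.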